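Exam question: in the step `[cH:10]1[cH:8][n:6][n:4][cH:1][n:3]1.CO/[CH:7]=[CH:9]/C#N>>CO[C@H:7]1[C@@H:8]2[CH:10]=[N:3][C@@H:1]([N:4]=[N:6]2)[C@@H:9]1C#N`, which bonds change between which atoms, and where does its barrier stand among steps of its class?

The alkene `CO/[CH:7]=[CH:9]/C#N` carries a methoxy group on C7 and a cyano group on C9; each of these two carbons also bears one hydrogen, and the two groups lie trans across the C7-C9 double bond as drawn. The azine `[cH:10]1[cH:8][n:6][n:4][cH:1][n:3]1` is a six-membered ring of three carbons and three nitrogens, in the sequence C10, C8, N6, N4, C1, N3. C8 bears one hydrogen and stands between C10 and N6; C1 bears one hydrogen and stands between the nitrogens N4 and N3; C10 bears the third ring hydrogen.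

The step drawn here, read from left to right, is a Diels-Alder reaction of an azine with an alkene.

The ring atoms that react are C8 and C1, which stand opposite each other, with N6 and N4 on one side of the ring and C10 and N3 on the other. Two bonds form: C8-C7 joins the ring carbon next to N6 to the carbon with the methoxy group, and C1-C9 joins the ring carbon between N4 and N3 to the carbon with the cyano group. C7-C9 drops to a single bond. In the ring, C8-N6, N4-C1, C10-C8 and C1-N3 each drop to a single bond, while N6-N4 and C10-N3 each rise to a double bond. The product `CO[C@@H:7]1[C@@H:9](C#N)[C@H:1]2[N:3]=[CH:10][C@@H:8]1[N:6]=[N:4]2` is bicyclic and new in its framework: C8 and C1 are now bridgeheads, each still with its hydrogen, joined by three bridges of two atoms each, namely C7-C9, N6-N4 and C10-N3.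

The geometries come from B3LYP-D3(BJ)/def2-SVP; the barriers, electronic energies in the gas phase, count from the separated molecules. From B3LYP-D3(BJ)/def2-SVP to ωB97M-V/def2-TZVP this step's barrier goes from 24.4 kcal/mol to 27.8 kcal/mol: by +3.4 kcal/mol. For that change the class's median is +4.2 kcal/mol over 221 steps computed alike; eight of ten lie between +3.2 kcal/mol and +6.0 kcal/mol; this step lies inside that span. A next step of this class computed alike: its barrier at B3LYP-D3(BJ)/def2-SVP plus the class's median, give or take 1.8 kcal/mol, is what to expect at ωB97M-V/def2-TZVP: it held in eight of ten or more of these steps. Tried on this step: 28.6 kcal/mol expected, 27.8 kcal/mol found at ωB97M-V/def2-TZVP: off by 0.8 kcal/mol, inside the allowance.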